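In `[CH:4]#[CH:5].c1cc(O[BH:6]Oc2ccoc2)co1>>c1cc(O[B:6](Oc2ccoc2)[CH:4]=[CH2:5])co1`, what happens to C4-B6, C5-H6 and B6-H6, and what are the molecules on each side?

As drawn, from left to right, this step is a hydroboration of an alkyne by a free monomeric borane, boron and hydrogen adding to one side over four centres.

Start with the three bonds you named. C4-B6 forms, C5-H6 forms, and B6-H6 breaks. H6 starts on boron and ends on carbon C5, and boron takes up the other carbon, C4.

Two molecules stand on the left. The first is ethyne, whose carbons C4 and C5 each carry one hydrogen; the two carbons differ in their labels alone, and those labels are all that tells which of them receives boron. The second is the borane, in which B6 holds H6 and two oxygens. Each of these oxygens leads on to a furan ring, five atoms in all, four carbons and one oxygen. The attachment is at a ring carbon one atom removed from the ring oxygen, and the two arms on boron are identical as drawn.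

One molecule stands on the right, and it holds every atom of the left side. C4-C5 is a triple bond in ethyne and a double bond in this product. C4 bears boron and its own hydrogen, while C5 is a methylene end, bearing the former H6 and its own hydrogen. Boron has three bonds on each side, with C4 in the place of H6.

Both reaction energies are differences between the separate, relaxed molecules of the two sides, product side less reactant side; throughout this class two molecules become one; everything here is at B3LYP-D3(BJ)/def2-SVP in the gas phase, the geometries and harmonic frequencies too. In electronic energy the reaction energy is -54.8 kcal/mol, with zero-point energy -50.6 kcal/mol: this step's correction comes to +4.2 kcal/mol. Zero-point energy is what vibrations hold even at absolute zero; two molecules end as one, so free motion has turned into further vibrations, and the product side holds more zero-point energy. Leaving the class aside and counting all 22,029 computed steps in which two molecules become one, none larger than 28 non-hydrogen atoms, the median correction is +4.5 kcal/mol, four in five from +3.4 kcal/mol to +5.6 kcal/mol; for a step whose class is not counted, that gives: electronic reaction energy plus 4.5 kcal/mol, margin 1.1 kcal/mol. That margin comes from the classes counted, most of them cycloadditions, and holds less often outside them. In this class by itself 104 steps are counted: a median correction of +4.4 kcal/mol, with four in five from +3.8 kcal/mol to +4.6 kcal/mol; this step's own correction lies inside that range. With the class known, add 4.4 kcal/mol to a further step's electronic reaction energy to get the one with zero-point energy, with a margin of 0.6 kcal/mol, that range's farthest reach from its median; neither margin says how accurate a reaction energy is at this level: each measures the spread of the correction. The coarser rule, worked on this step, gives -50.3 kcal/mol where the calculation has -50.6 kcal/mol: 0.3 kcal/mol apart, inside the coarser rule's margin of 1.1 kcal/mol. Worked with the class's median, -54.8 kcal/mol plus 4.4 kcal/mol comes to -50.4 kcal/mol, 0.2 kcal/mol from the computed -50.6 kcal/mol, inside the class's margin of 0.6 kcal/mol; the nearer estimate is the class's.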